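`FC(F)(F)c1ccc(-c2cc[n:7][c:2]([N:9]=[N+:8]=[N-:1])c2)cc1`

I start with the left side. An azide group sits on C2, joined through N9. N8 is its central nitrogen and N1 its terminal one. C2 belongs to a six-membered ring, and its neighbour in that ring is the ring nitrogen N7. One ring carbon lies between C2 and the carbon that carries a benzene ring. That benzene ring bears the trifluoromethyl group para to the bond between the two rings.

Here is the step as drawn: `FC(F)(F)c1ccc(-c2cc[n:7][c:2]([N:9]=[N+:8]=[N-:1])c2)cc1>>FC(F)(F)c1ccc(-c2cc[n:7]3[n:1][n:8][n:9][c:2]3c2)cc1`.

The step drawn here, read from left to right, is an azide-tetrazole ring closure.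

I read off the change. N7-N1 forms. It is the one new bond in the drawing. The product carries a five-membered ring fused to the six-membered ring.

Now I set my questions. How high is the barrier? From which point is it counted? How far does the number move from one level to another? Where does the step end in energy?

I need a convention for the energies. Unless something else is named, an energy here is an electronic energy at ωB97M-V/def2-TZVP on geometries from B3LYP-D3(BJ)/def2-SVP in the gas phase, and a barrier is counted from the reactant at its lowest located minimum.

I take the height now. The ring closure faces a 20.2 kcal/mol barrier in electronic energy above the reactant at its lowest located minimum at ωB97M-V/def2-TZVP//B3LYP-D3(BJ)/def2-SVP in the gas phase.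

Next comes the starting point. One molecule reacts here, with no partner to count from. The path still offers a second zero, the minimum at its own reactant end. Counted from there, the same saddle point carries a 20.3 kcal/mol barrier in electronic energy above the minimum at the reactant end of the path at ωB97M-V/def2-TZVP//B3LYP-D3(BJ)/def2-SVP in the gas phase.

I turn to the level. I keep the geometries and change only the energy calculation. The barrier in electronic energy above the reactant at its lowest located minimum in the gas phase, always with the saddle point and the minima on both sides as optimised at B3LYP-D3(BJ)/def2-SVP, comes to 20.8 kcal/mol at B3LYP-D3(BJ)/def2-SVP, 20.6 kcal/mol at B3LYP-D3(BJ)/def2-TZVP, 20.1 kcal/mol at PBE0-D3(BJ)/def2-TZVP, 22.1 kcal/mol at ωB97X-D/def2-SVP and 20.2 kcal/mol at ωB97M-V/def2-TZVP.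

I take the shifts one at a time. Going from B3LYP-D3(BJ)/def2-SVP to B3LYP-D3(BJ)/def2-TZVP//B3LYP-D3(BJ)/def2-SVP, in electronic energy in the gas phase, moves the barrier, counted from the reactant at its lowest located minimum, by 0.1 kcal/mol, which counts as about the same. Next, going from B3LYP-D3(BJ)/def2-SVP to PBE0-D3(BJ)/def2-TZVP//B3LYP-D3(BJ)/def2-SVP, in electronic energy in the gas phase, moves the barrier, counted from the reactant at its lowest located minimum, by 0.7 kcal/mol, which counts as about the same. Then, going from B3LYP-D3(BJ)/def2-SVP to ωB97X-D/def2-SVP//B3LYP-D3(BJ)/def2-SVP, in electronic energy in the gas phase, raises the barrier, counted from the reactant at its lowest located minimum, by 1.3 kcal/mol.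

Where does the step lead? The step shows a 1.7 kcal/mol reaction energy in electronic energy between the minima at the two ends of the path at B3LYP-D3(BJ)/def2-SVP in the gas phase. The step has a -3.8 kcal/mol reaction energy in electronic energy between the minima at the two ends of the path at ωB97M-V/def2-TZVP//B3LYP-D3(BJ)/def2-SVP in the gas phase.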